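In `c1ccc([C:5]([CH:8]=[C:4]=[O:1])=[O:3])cc1.CCO[C:10]#[CH:6]>>CCO[c:10]1[o:3][c:5](-c2ccccc2)[cH:8][c:4](=[O:1])[cH:6]1` the bonds to be made are O3-C10 and C4-C6. As drawn, from left to right, this step is a [4+2] cycloaddition of an alpha-oxoketene with an alkyne to a 4H-pyran-4-one. The ketene `c1ccc([C:5]([CH:8]=[C:4]=[O:1])=[O:3])cc1` holds an open chain of four heavy atoms, O3, C5, C8 and C4. O3 is the ketone oxygen, doubly bonded to C5, and C5 also carries the phenyl group. C8 bears one hydrogen and joins C5 to C4, the central carbon of the ketene unit, which is doubly bonded to both C8 and O1. The two ends of this chain, O3 and C4, are the atoms that take up the alkyne. The alkyne `CCO[C:10]#[CH:6]` has a triple bond between C10 and C6. C10 bears the ethoxy group through its oxygen, and C6 is the terminal carbon with one hydrogen. O3 attaches to the ethoxy-bearing carbon C10, and C4 attaches to the terminal carbon C6. In the same step, O3-C5 drops to a single bond, C5-C8 rises to a double bond and C8-C4 drops to a single bond, while C10-C6 goes from a triple to a double bond. As drawn, every atom of both reactants stands in the product, and none of the bonds present at the start is lost outright. New in `CCO[c:10]1[cH:6][c:4](=[O:1])[cH:8][c:5](-c2ccccc2)[o:3]1` is a six-membered ring of O3, C5, C8, C4, C6 and C10, with O3 as its one ring oxygen. In it C10 bears the ethoxy group, C5 the phenyl group, C4 the carbonyl oxygen O1, and C6 and C8 one hydrogen each. Geometries from B3LYP-D3(BJ)/def2-SVP; on them electronic energies in the gas phase, barriers from the separated molecules. 8.4 kcal/mol at B3LYP/def2-SVP, 2.1 kcal/mol at B3LYP-D3(BJ)/def2-SVP: this step's barrier moves by -6.3 kcal/mol between the two. The class's own record, 47 steps computed alike: a median move of -5.9 kcal/mol, eight of ten from -7.9 kcal/mol to -5.5 kcal/mol: this step lies inside that span. What to allow for on a next step of this class computed alike: 2.0 kcal/mol around the barrier at B3LYP/def2-SVP with the class's median added, as in eight of ten or more of these steps. For this step the sum is 2.5 kcal/mol and the barrier at B3LYP-D3(BJ)/def2-SVP 2.1 kcal/mol: 0.4 kcal/mol apart, within the allowance.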